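In `C[C:6](=[CH2:9])[N-:7][N+:5]#[C:4]c1cccc(Cl)c1>>C[C:6]1=[N:7][N:5]=[C:4](c2cccc(Cl)c2)[CH2:9]1` the one bond to be made is C4-C9, which closes the chain into a ring, and no bond has to be broken outright; in the same step C6-C9 drops to a single bond, N7-C6 rises to a double bond, and C4-N5 drops to a double bond. The reactant is an N-vinyl nitrile imine. Its nitrile carbon, C4, is triply bonded to N5 and bears a meta-chlorophenyl group. N5 carries the formal positive charge, and N7, the end nitrogen of the nitrile imine, carries the formal negative charge. N7 is joined to C6, the inner carbon of the vinyl group. C6 bears a methyl group and is double-bonded to C9, a methylene end with two hydrogens and no other group. The product is a neutral five-membered ring made up of C4, N5, N7, C6 and C9, with both formal charges gone. In that ring C9 is a methylene carbon lying between C4, with its aryl group, and C6, with its methyl group.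

We have computed 32 reactions of this reaction's class ourselves and counted them into a card (the numbers of one class's reactions, counted together); as drawn, each of them is a 1,5-electrocyclisation of an N-vinyl nitrile imine; all of them start from a nitrile imine with a prop-1-en-2-yl group on the end nitrogen and a carbon group on the nitrile carbon or an N-vinyl nitrile imine with a group on the nitrile carbon and none on the vinyl group. Energies are electronic energies at ωB97M-V/def2-TZVP//B3LYP-D3(BJ)/def2-SVP in the gas phase; a barrier counts from the minimum at the reactant end of the path. Half of the card's barriers lie under 13.7 kcal/mol, half over it; the middle eight tenths reach from 13.0 kcal/mol to 14.7 kcal/mol. Tried on its own members, each left out in turn, the median of the others misses the calculated barrier by 0.6 kcal/mol on the mean; 97% of these estimates lie within two kcal/mol. For this reaction, left out of the count, the card says 13.8 kcal/mol. This reaction's barrier from the calculation itself is 13.5 kcal/mol. The range of eight in ten of the card's barriers has this one inside it. At 0.3 kcal/mol too high, the estimate's miss is smaller than the card's mean error of 0.6 kcal/mol. At the saddle point, for C4-C9 eight of ten of the card's reactions have 2.40 Å to 2.42 Å, the card estimates 2.41 Å, and the calculation gives 2.41 Å.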